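What do people mean by the barrier of this step, when I keep meeting several numbers for it?

Bonds first: in `COC(=O)[C:8](C)=[N+:7]=[N-:5].C/[N:9]=[CH:6]/CC(F)F>>COC(=O)[C@:8]1(C)[N:7]=[N:5][N:9](C)[C@@H:6]1CC(F)F`, C8-C6 and N5-N9 form. C8-N7 drops to a single bond, and C6-N9 drops to a single bond. The drawn product has a ring of five atoms, running C8, N7, N5, N9, C6. The step drawn here, read from left to right, is a 1,3-dipolar cycloaddition of a diazo compound to an imine. Between the two ends lies one saddle point, and the questions start there. How high is it? Above what do we count it? How does the number move when the method changes, or the medium? Where does the path end?

Any answer needs a convention first: what follows is electronic energy at ωB97M-V/def2-TZVP on geometries from B3LYP-D3(BJ)/def2-SVP in the gas phase, with each barrier counted from the separated molecules, wherever nothing else is named. On those terms, the calculation gives a 20.7 kcal/mol barrier above the separated molecules, in electronic energy at ωB97M-V/def2-TZVP//B3LYP-D3(BJ)/def2-SVP in the gas phase.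

Now the zero. Two molecules can be counted while apart, or from the complex they form once they have met. Counted from that complex, the same saddle point carries a 26.0 kcal/mol barrier above the complex of the two partners, in electronic energy at ωB97M-V/def2-TZVP//B3LYP-D3(BJ)/def2-SVP in the gas phase. The gap between the two zeros can be read for the method behind the geometries as well. Counted from the complex of the two partners the barrier in electronic energy at B3LYP-D3(BJ)/def2-SVP in the gas phase is 8.5 kcal/mol higher than counted from the separated molecules. One caution: in a basis of this size each partner borrows the other's basis functions once the two are close, which lowers the complex and the transition state by a few kcal/mol against the separated molecules (basis-set superposition).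

Now hold the structures fixed and change the method alone. Keeping the structures of the saddle point and of the minima on both sides as B3LYP-D3(BJ)/def2-SVP gave them, the barrier in electronic energy above the separated molecules in the gas phase is 17.2 kcal/mol at B3LYP-D3(BJ)/def2-SVP, 21.7 kcal/mol at B3LYP-D3(BJ)/def2-TZVP, 19.9 kcal/mol at PBE0-D3(BJ)/def2-TZVP, 20.8 kcal/mol at ωB97X-D/6-311+G(d,p) and 20.7 kcal/mol at ωB97M-V/def2-TZVP. Each of those values can be set against the first one, the method of the geometries. From B3LYP-D3(BJ)/def2-SVP to B3LYP-D3(BJ)/def2-TZVP//B3LYP-D3(BJ)/def2-SVP the barrier, counted from the separated molecules, rises by 4.5 kcal/mol; both barriers are in electronic energy in the gas phase. Next, from B3LYP-D3(BJ)/def2-SVP to PBE0-D3(BJ)/def2-TZVP//B3LYP-D3(BJ)/def2-SVP the barrier, counted from the separated molecules, rises by 2.7 kcal/mol; both barriers are in electronic energy in the gas phase. Then, from B3LYP-D3(BJ)/def2-SVP to ωB97X-D/6-311+G(d,p)//B3LYP-D3(BJ)/def2-SVP the barrier, counted from the separated molecules, rises by 3.6 kcal/mol; both barriers are in electronic energy in the gas phase.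

Last comes the medium, with two continuum models for each of two solvents. First, the barrier, counted from the separated molecules, moves by 0.8 kcal/mol on the way from the gas phase into a conductor-like polarizable continuum model of acetonitrile, at B3LYP-D3(BJ)/def2-SVP, in electronic energy: the two values count as about the same. With the second model, the barrier, counted from the separated molecules, moves by 0.0 kcal/mol on the way from the gas phase into the SMD (solvation model based on density) continuum model of acetonitrile, at B3LYP-D3(BJ)/def2-SVP, in electronic energy: the two values count as about the same. Turning to the other solvent, the barrier, counted from the separated molecules, moves by 0.5 kcal/mol on the way from the gas phase into a conductor-like polarizable continuum model of toluene, at B3LYP-D3(BJ)/def2-SVP, in electronic energy: the two values count as about the same. Again with the second model, the barrier, counted from the separated molecules, moves by 0.3 kcal/mol on the way from the gas phase into the SMD (solvation model based on density) continuum model of toluene, at B3LYP-D3(BJ)/def2-SVP, in electronic energy: the two values count as about the same.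

Where, then, does the step lead? It ends with a reaction energy that comes to -10.0 kcal/mol between the minima at the two ends of the path, in electronic energy at B3LYP-D3(BJ)/def2-SVP in the gas phase. The step has a reaction energy that comes to -15.9 kcal/mol between the minima at the two ends of the path, in electronic energy at ωB97M-V/def2-TZVP//B3LYP-D3(BJ)/def2-SVP in the gas phase.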